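`C[c:8]1[n:5][n:2][cH:11][n:7][n:9]1.C1CC1[CH:10]=[CH2:3]>>C[C@@:8]12[N:5]=[N:2][C@@H:11]([N:7]=[N:9]1)[CH2:3][C@H:10]2C1CC1`

`C[c:8]1[n:5][n:2][cH:11][n:7][n:9]1.FC(F)(F)[CH:10]=[CH2:3]>>C[C@@:8]12[N:5]=[N:2][C@@H:11]([N:7]=[N:9]1)[CH2:3][C@@H:10]2C(F)(F)F`

Each of the two reactions drawn here, read from left to right, is a Diels-Alder reaction of an azine with an alkene or allene.

The single change between the two structures is the group on C10: a cyclopropyl ring in the cyclopropyl member, a trifluoromethyl group in the trifluoromethyl member. In both alkenes, C10 is double-bonded to C3, a methylene end. The azine, shared by both members, is a six-membered ring of four nitrogen atoms and two carbon atoms. Its ring atoms run in the order C8, N5, N2, C11, N7, N9, with a methyl group on C8 and a hydrogen on C11. In both members, two new bonds form, C8-C10 and C11-C3, and the drawings show no atom leaving. C10-C3 drops to a single bond. Each of C8-N5, C8-N9, N2-C11 and N7-C11 drops to a single bond. Each of N5-N2 and N9-N7 rises to a double bond. The changed group stands directly on C10, a reacting atom and one end of the new bond to the methyl-bearing C8. Each product is a bicyclic molecule in which three bridges of two atoms join C8 and C11: one of N5 and N2, one of N9 and N7, and one of C10 and C3, with the changed group on C10.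

One set of geometries, from the gas phase, serves both media; both members' barriers are counted from the separated molecules; all barriers here are electronic energies from one level, B3LYP-D3(BJ)/def2-SVP; a gap is called only where it is larger than 1.0 kcal/mol.

The barriers in the gas phase are 10.0 kcal/mol for the cyclopropyl member and 12.3 kcal/mol for the trifluoromethyl member; the cyclopropyl member's is the lower by 2.3 kcal/mol.

For the cyclopropyl member the barrier in a conductor-like polarizable continuum model of toluene is 9.6 kcal/mol, for the trifluoromethyl member it is 12.2 kcal/mol; between the two lies a gap of 2.6 kcal/mol, the cyclopropyl member being the lower.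

The change from the gas phase to the conductor-like model of toluene moves the cyclopropyl member's barrier by -0.4 kcal/mol and the trifluoromethyl member's by -0.1 kcal/mol; with its sign, as the trifluoromethyl member's barrier less the cyclopropyl member's, the gap reads +2.3 kcal/mol and then +2.6 kcal/mol: a move of 0.3 kcal/mol.

For the 406 pairs counted in this class, which 314 reactions make up, by size, the median move is 0.5 kcal/mol for a barrier and 0.3 kcal/mol for a gap, and eight gaps of ten move by 0.7 kcal/mol or less; 254 of the pairs have a gap that is called in the gas phase: in the conductor-like model of toluene the order is kept in 222 of these, turned round in none and too close to call in 32; this pair is one of those counted.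

Should a further pair of this class come up, carry the gap over from the gas phase to the conductor-like model of toluene unchanged and allow 0.7 kcal/mol, which covers eight cases of ten; the barriers themselves move somewhat further: 0.5 kcal/mol in the median against 0.3 kcal/mol, less than twice as far; none of these numbers says how accurate the continuum model is.

Here the gap moves by 0.3 kcal/mol, which is within the allowance of 0.7 kcal/mol; the pair's order holds: the cyclopropyl member has the lower barrier in the gas phase and in the conductor-like model of toluene.

How often such an estimate holds was counted on some computed cases of the class; for further cases it may hold less often.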